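Look at what sits at the reacting atoms: you have a fluorine on the carbon next to a ketone group, in `O=[C:5]1[CH2:8][CH2:2][C@H:1]1F>>O=[C:5]=[CH:1]F.[CH2:8]=[CH2:2]`. As drawn, from left to right, this step is a [2+2] cycloreversion of a cyclobutanone to a ketene and an alkene. On the left stands the cyclobutanone `O=[C:5]1[CH2:8][CH2:2][C@H:1]1F`, a four-membered ring. What do you find at its labelled atoms? C1 carries the fluorine and one hydrogen, and it is a stereocentre as drawn; C5 is the carbonyl carbon, double-bonded to oxygen; C2 and C8 are methylene groups. On the right stand two molecules: the ketene `O=[C:5]=[CH:1]F`, which holds C5 and C1, and the alkene `[CH2:8]=[CH2:2]`, ethene, which holds C2 and C8. Which bonds are gone? C1-C2 breaks, and C8-C5 breaks. And what is new on the product side? C1-C5 rises to a double bond, and C2-C8 rises to a double bond. Both levels are run on one set of geometries, from B3LYP-D3(BJ)/def2-SVP; each reaction energy is taken between the separate, relaxed molecules of the two sides; all energies are electronic energies in the gas phase. For this step the calculation gives a reaction energy of 43.5 kcal/mol at B3LYP-D3(BJ)/def2-SVP and of 37.7 kcal/mol at B3LYP-D3(BJ)/def2-TZVP: the reaction energy shifts by -5.8 kcal/mol. Within the class, over 53 counted steps, the shift has a median of -6.6 kcal/mol, eight of ten from -7.3 kcal/mol to -6.1 kcal/mol; among those counted, this step lies over that span. For a further step of this class, take 6.6 kcal/mol off the value at B3LYP-D3(BJ)/def2-SVP, and the result estimates that step's reaction energy at B3LYP-D3(BJ)/def2-TZVP; 0.7 kcal/mol is the margin, that span's farthest reach from its median; such a margin covers the move from one level to the other and says nothing of the error left at the second. Worked on this step, 43.5 kcal/mol less 6.6 kcal/mol makes 36.9 kcal/mol; the calculation at B3LYP-D3(BJ)/def2-TZVP has 37.7 kcal/mol; the two values lie 0.8 kcal/mol apart, outside the margin.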